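`C[C:2]([CH:1]=[CH2:4])=[CH2:7].N#C[C:9]#[CH:8]>>C[C:2]1=[CH:1][CH2:4][CH:8]=[C:9](C#N)[CH2:7]1`

`F[C:2]([CH:1]=[CH2:4])=[CH2:7].N#C[C:9]#[CH:8]>>N#C[C:9]1=[CH:8][CH2:4][CH:1]=[C:2](F)[CH2:7]1`

Each of the two reactions drawn here, read from left to right, is a Diels-Alder reaction with an alkyne as the dienophile.

One group separates the two structures: the methyl member carries a methyl group on C2 of the diene, and the fluoro member carries a fluorine atom there. In each member the diene is a chain of four carbons, C4, C1, C2 and C7, with double bonds C4-C1 and C2-C7. The methyl member's diene is isoprene. The partner in both is an alkyne with a hydrogen on C8 and a cyano group on C9. Two bonds form, C4-C8 and C7-C9. No bond breaks outright: C4-C1 and C2-C7 drop to single bonds, C1-C2 rises to a double bond, and C8-C9 drops to a double bond. The changed group stands on C2, which takes part in neither new bond; C2 is the direct neighbour of C7, one end of the new bond C7-C9. Each product is a ring of six carbons with double bonds C1-C2 and C8-C9, the changed group on C2 and the cyano group on C9.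

Either member's barrier starts from the separated molecules; the numbers compared are electronic energies at B3LYP-D3(BJ)/def2-SVP; which barrier is the lower is said only for gaps over 1.0 kcal/mol; one set of geometries, from the gas phase, serves both media. In the gas phase the barrier is 13.8 kcal/mol for the methyl member and 15.4 kcal/mol for the fluoro member; between the two lies a gap of 1.6 kcal/mol, the methyl member being the lower. In a conductor-like polarizable continuum model of toluene, the methyl member has a barrier of 13.5 kcal/mol and the fluoro member one of 14.9 kcal/mol; the methyl member's is the lower by 1.4 kcal/mol. Going from the gas phase to the conductor-like model of toluene, the barrier of the methyl member moves by -0.3 kcal/mol, that of the fluoro member by -0.5 kcal/mol; the gap, the fluoro member's barrier less the methyl member's, goes from +1.6 kcal/mol to +1.4 kcal/mol: a move of 0.2 kcal/mol. Taking the counted pairs of the class together, 210 pairs of 233 reactions, a gap moves by 0.2 kcal/mol in the median where a barrier moves by 0.3 kcal/mol (sizes alone), and by 0.5 kcal/mol or less in eight pairs of ten; 135 of the pairs have a gap that is called in the gas phase: in the conductor-like model of toluene the order is kept in 126 of these, turned round in none and too close to call in 9; this pair is one of those counted. Turning to a further pair of the class, the estimate of the gap in the conductor-like model of toluene is the gap in the gas phase, to within 0.5 kcal/mol in eight cases of ten; a single barrier moves further, though by less than twice as much: 0.3 kcal/mol in the median against 0.2 kcal/mol; the 0.5 kcal/mol comes from the spread of the gaps' moves and says nothing of the error of the continuum model. This pair's gap moves by 0.2 kcal/mol, within the allowance of 0.5 kcal/mol; the pair's order holds: the methyl member has the lower barrier in the gas phase and in the conductor-like model of toluene.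

How often such an estimate holds was counted on some computed cases of the class; for further cases it may hold less often.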